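The forecaster could see the drawn structures and the bonds that change, along with the level and the medium; it could see no number of the calculation. What lay before it was `F/[CH:6]=[CH:5]/[CH:9]=[CH2:3].O=C[C:4](F)=[CH2:8]>>O=C[C@@:4]1(F)[CH2:3][CH:9]=[CH:5][C@@H:6](F)[CH2:8]1`. The step drawn here, read from left to right, is a Diels-Alder reaction. Partner A is `[CH2:3]=[CH:9]/[CH:5]=[CH:6]/F`, which bears C3, C5, C6 and C9, and partner B is `[CH2:8]=[C:4](F)C=O`, which bears C4 and C8.

What does the drawing alone settle? C3-C4 forms, C6-C8 forms, C9-C5 rises to a double bond, C3-C9 drops to a single bond, C5-C6 drops to a single bond and C4-C8 drops to a single bond. The product is a ring of six carbons, with a fluorine on C6 and both a fluorine and the formyl group on C4. Heights, lengths and the position of the saddle point cannot be read from the drawing, and those were the things to be reasoned out.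

The forecaster reasoned that C3 would be the most nucleophilic site of partner A. It reasoned that C8 would be the most electrophilic site of partner B. The forecaster judged that this path would leave that pair unjoined. The forecaster concluded that electronic matching would be weaker than in the alternative. The forecaster also assumed, mistakenly, that the fluorine on C4 would raise the cost of pyramidalizing that carbon; fluorine in fact tends to lower that cost. The forecaster expected a barrier above that of a plain diene with an unsubstituted aldehyde partner. The bond to the doubly substituted C4 should lag. The bond to the open terminal C8 should be further advanced. The forecaster expected C6-C8 to be the shorter forming bond, and it expected C3-C4 to trail. Both forming bonds should stay longer than a full single bond, and the diene should be only partly distorted, so the forecaster concluded that the transition state would lie early.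

How high is the climb, and does its height rest on one method? Unless something else is named, an energy here is an electronic energy at ωB97M-V/def2-TZVP on geometries from B3LYP-D3(BJ)/def2-SVP in the gas phase and a barrier is counted from the separated molecules. Level after level on the same structures (the saddle point and the minima on both sides, from B3LYP-D3(BJ)/def2-SVP), the barrier in electronic energy above the separated molecules in the gas phase reads 10.1 kcal/mol at B3LYP-D3(BJ)/def2-SVP, 11.2 kcal/mol at PBE0-D3(BJ)/def2-TZVP, 14.6 kcal/mol at ωB97X-D/def2-SVP, 18.2 kcal/mol at ωB97X-D/def2-TZVP and 17.5 kcal/mol at ωB97M-V/def2-TZVP. The blind forecast of 21.0 kcal/mol for the barrier in electronic energy above the separated molecules at ωB97M-V/def2-TZVP//B3LYP-D3(BJ)/def2-SVP in the gas phase was 3.5 kcal/mol too high.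

Where does the path end? The step as drawn carries a reaction energy of -49.8 kcal/mol at ωB97M-V/def2-TZVP//B3LYP-D3(BJ)/def2-SVP in the gas phase, in electronic energy, between the separate, relaxed molecules of the two sides.

What does the approach cost each partner, and what comes back? The electronic distortion energy of partner B at B3LYP-D3(BJ)/def2-SVP in the gas phase, 8.6 kcal/mol, is smaller than that of partner A, 18.5 kcal/mol. Opposite these costs stands an electronic interaction energy of -17.1 kcal/mol between the two distorted partners at the transition state at B3LYP-D3(BJ)/def2-SVP in the gas phase.

Which frontier orbitals have to be asked about? Partner A brings the HOMO of partner A at -6.5 eV at B3LYP-D3(BJ)/def2-SVP, and partner B brings the LUMO of partner B at -2.3 eV at B3LYP-D3(BJ)/def2-SVP. The gap from the HOMO of partner A to the LUMO of partner B at B3LYP-D3(BJ)/def2-SVP, 4.2 eV, is smaller than the gap from the HOMO of partner B to the LUMO of partner A at B3LYP-D3(BJ)/def2-SVP, 6.7 eV.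

An orbital gap says nothing yet about charge that really moves, so does any cross between the partners? The charges are IAO charges and the bond orders are of Wiberg's kind, in the IAO basis, at B3LYP-D3(BJ)/def2-SVP. Partner A has given up 0.11 e of charge at the transition state, and partner B has taken up 0.11 e of charge at the transition state.

Is the structure in question a genuine saddle point? The path treated here is the endo one, and its reacting atoms form a ring of six atoms. The optimised structure has a single imaginary frequency of 468i cm-1.

Where do the new bonds stand? At the carbon that carries the formyl group, the calculation has C3-C4 at 2.48 Å at the transition state. The forecast of 2.45 Å for C3-C4 was 0.03 Å too short, which counts as a hit. At the methylene end of partner B, the structure has C6-C8 at 2.07 Å. The forecast of 2.15 Å for C6-C8 was 0.08 Å too long, which counts as a hit. What are two lengths worth without a yardstick? For comparison, the computed path gives C3-C4 at 1.53 Å at the product end of the path and C6-C8 at 1.52 Å.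

Lengths leave open how much bonding is present, and that has to be asked separately. The two forming bonds carry a C3-C4 bond order of 0.22 at the transition state and a C6-C8 bond order of 0.44. Measured against the whole change, C3-C4 has made 22% of its change in bond order, and C6-C8 has made 44% of its change in bond order. The motion across the saddle point offers an independent check on the pair. Of the stretching of the two forming bonds in the imaginary mode, C3-C4 makes up 32%, and of the stretching of the two forming bonds in the imaginary mode, C6-C8 makes up 68%. How even is the pair on a single scale? The calculation assigns a synchronicity of 0.67 at the transition state. On average the two forming bonds stand at 33% of their change in bond order at the transition state. The blind forecast that the transition state would be early holds: the saddle point is early.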